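`[H]/[C-:3]=[N+:2](\N)[C:7](=C)N=C`

Two bonds have to change in this step, and it pays to name them before asking anything else: C7-C3 forms and C7-N2 breaks. In the reactant `[H]/[C-:3]=[N+:2](\N)[C:7](=C)N=C` the carbon C7 hangs on N2, which is drawn with a positive formal charge and carries an amino group; its neighbour C3 is drawn with a negative formal charge and bears one hydrogen. C7 itself holds a terminal methylene group through a double bond and an imine nitrogen through a single one. In the product `C=N[C:7](=C)/[CH:3]=[N:2]/N` the same C7, with both groups unchanged, is attached to C3, and the formal charges are gone. So the group on C7 moves from one atom to the atom next to it.

What has to be known about such a shift? How high is the saddle point above the reactant? How does the product lie relative to the reactant? And how does each of these numbers depend on the level at which it is evaluated? Before any of that, a convention is needed: energies are given in electronic energy at B3LYP-D3(BJ)/def2-SVP in the gas phase, unless something else is named, and a barrier is counted from the minimum at the reactant end of the path. The saddle point and the two minima beside it were optimised at B3LYP-D3(BJ)/def2-SVP, and every other level is a single point on those geometries.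

At the geometry's own level the calculation finds a barrier of 42.3 kcal/mol in electronic energy above the minimum at the reactant end of the path at B3LYP-D3(BJ)/def2-SVP in the gas phase. The other end of the path comes out with a reaction energy of -48.5 kcal/mol in electronic energy between the minima at the two ends of the path at B3LYP-D3(BJ)/def2-SVP in the gas phase.

What does the dispersion term contribute? Leaving it out gives a barrier of 42.0 kcal/mol in electronic energy above the minimum at the reactant end of the path at B3LYP/def2-SVP//B3LYP-D3(BJ)/def2-SVP in the gas phase. Put as a shift, at B3LYP-D3(BJ)/def2-SVP, in electronic energy, the D3(BJ) dispersion term moves the barrier, counted from the minimum at the reactant end of the path, by 0.3 kcal/mol, which counts as about the same. For the product side the same single points yield a reaction energy of -49.6 kcal/mol in electronic energy between the minima at the two ends of the path at B3LYP/def2-SVP//B3LYP-D3(BJ)/def2-SVP in the gas phase.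

What does the next level in the series say? Its single points return a barrier of 44.0 kcal/mol in electronic energy above the minimum at the reactant end of the path at M06-2X/def2-TZVP//B3LYP-D3(BJ)/def2-SVP in the gas phase. Against the starting level, in electronic energy in the gas phase, the change from B3LYP-D3(BJ)/def2-SVP to M06-2X/def2-TZVP//B3LYP-D3(BJ)/def2-SVP raises the barrier, counted from the minimum at the reactant end of the path, by 1.7 kcal/mol. The product there stands at a reaction energy of -45.5 kcal/mol in electronic energy between the minima at the two ends of the path at M06-2X/def2-TZVP//B3LYP-D3(BJ)/def2-SVP in the gas phase.

One level remains to be asked. For the saddle point it has a barrier of 44.9 kcal/mol in electronic energy above the minimum at the reactant end of the path at ωB97M-V/def2-TZVP//B3LYP-D3(BJ)/def2-SVP in the gas phase, and for the two ends a reaction energy of -44.6 kcal/mol in electronic energy between the minima at the two ends of the path at ωB97M-V/def2-TZVP//B3LYP-D3(BJ)/def2-SVP in the gas phase. As for the shift, in electronic energy in the gas phase, the change from B3LYP-D3(BJ)/def2-SVP to ωB97M-V/def2-TZVP//B3LYP-D3(BJ)/def2-SVP raises the barrier, counted from the minimum at the reactant end of the path, by 2.6 kcal/mol.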